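As drawn in `Brc1ccc(-[n:3]2[n:7][n:1][c:6](-c3ccccc3)[n:9]2)cc1>>Brc1ccc([N-:3][N+:9]#[C:6]c2ccccc2)cc1.[N:7]#[N:1]`, N3 carries a para-bromophenyl group and C6 carries an unsubstituted phenyl group. The step drawn here, read from left to right, is a loss of dinitrogen from a 2,5-disubstituted tetrazole to a nitrile imine.

The reactant is one molecule: a five-membered ring of four nitrogens and one carbon, with those two aryl groups as its only substituents. Walking round the ring gives N3, N7, N1, C6, N9, and N9 closes back onto N3. The two substituted ring atoms are separated by N9 on one side and by the pair N7 and N1 on the other. N7, N1 and N9 bear nothing beyond their ring neighbours. The bromine is para to the carbon bonded to N3, and the ring holding it has no other substituent. No atom of the tetrazole ring carries a formal charge as drawn.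

Four bonds change, and one molecule on the left gives two on the right. C6-N1 breaks and N3-N7 breaks. Those two bonds are the only links between the pair N7 and N1 and the rest of the ring, so that pair ends up as a separate molecule of dinitrogen, with N7-N1 drawn as a triple bond, and the five-membered ring is opened. What remains is an open chain running from the bromophenyl group through N3 and N9 to C6 and the phenyl group. New in it are the triple bond drawn for C6-N9, a negative formal charge on N3 and a positive formal charge on N9. Both aryl groups stay on the same atoms from left to right.

In this class one molecule passes through the saddle point; level, geometries and harmonic frequencies: B3LYP-D3(BJ)/def2-SVP; an ideal gas, 298.15 K, 1 atm; barriers count from the reactant at its lowest located minimum. A Gibbs free energy of activation adds to the electronic barrier the changes in zero-point energy, thermal enthalpy and, times minus the temperature, entropy. The barrier goes from 38.0 kcal/mol in electronic energy to 33.2 kcal/mol in free energy: by -4.8 kcal/mol. One molecule keeps its translation and nearly all its rotation: the entropy term alone comes to -1.8 kcal/mol. In the 197 reactions counted for this class the median correction is -4.7 kcal/mol, four in five from -5.0 kcal/mol to -4.1 kcal/mol; here it lies inside that range. A margin of 0.6 kcal/mol around the electronic barrier less 4.7 kcal/mol took in at least four in five of these reactions: keep it for a further reaction. What the median correction gives here, 33.3 kcal/mol, misses the computed 33.2 kcal/mol by 0.1 kcal/mol: inside the margin.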